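The reaction as drawn is `CC(C)C[C:2]1([Se@:3](C)=[O:6])CC[CH2:1]1>>CC(C)C[C:2]1=[CH:1]CC1.C[Se:3][OH:6]`. The reactant is a cyclobutane. Its ring carbon C2 carries an isobutyl group and the selenium atom Se3, and Se3 bears a methyl group and the oxygen O6, drawn with a double bond to selenium. Selenium is also drawn as a stereocentre. Next to C2 in the ring stands C1, a methylene carbon, and H1 is one of its two hydrogens.

The step drawn here, read from left to right, is a selenoxide syn elimination.

Read along the bonds of the reactant, the atoms run H1, C1, C2, Se3, O6, so the hydrogen and the oxygen that receives it stand at the two ends of one chain. Two bonds break and one forms: the H1-C1 bond breaks, the C2-Se3 bond breaks, and the H1-O6 bond forms. The C1-C2 bond rises to a double bond, and the ring is now a cyclobutene, `CC(C)C[C:2]1=[CH:1]CC1`, with one hydrogen on C1 and the isobutyl group on C2. The second product is `C[Se:3][OH:6]`, in which Se3 holds its methyl group and a singly bonded O6 that carries H1.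

One level throughout, B3LYP-D3(BJ)/def2-SVP, gas phase, geometries and harmonic frequencies included; in this class one molecule passes through the saddle point; each barrier is taken from the reactant at its lowest located minimum.

A barrier with zero-point energy is the electronic barrier plus the change in the energy that vibrations retain at absolute zero.

A correction of -3.6 kcal/mol leads from this step's barrier of 20.0 kcal/mol in electronic energy to 16.4 kcal/mol with zero-point energy.

Counted over 158 of the class's steps, the correction has a median of -3.6 kcal/mol; the middle four fifths reach from -3.9 kcal/mol to -3.1 kcal/mol; the step told here lies inside that range.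

Once 3.6 kcal/mol was taken off, the electronic barrier came within the margin, 0.5 kcal/mol, of the barrier with zero-point energy in at least four of five counted steps; estimate a further step likewise.

Checked on this step itself: 16.4 kcal/mol from the rule, 16.4 kcal/mol from the calculation, a distance of 0.0 kcal/mol, inside the margin. On the same geometries the more reliable ωB97M-V/def2-TZVP gives this step an electronic barrier of 29.5 kcal/mol.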